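Student: When a paper quotes a barrier for this fragmentation, how far does that number depend on the level that was used?

Tutor: Start with the ring of atoms in which the bonds change. Trace it in the reactant `C=[C:1](/[C:7](C)=[CH:8]\C)/[C:4](N)=[N:6]\[H]`: H6 sits on N6, N6 is doubly bonded to C4, C4 is joined to C1, C1 to C7, and C7 is doubly bonded to C8. At the saddle point these reacting atoms form a ring of six, closed by H6 between N6 and C8. Around it, C8-H6 forms, N6-H6 breaks and C4-C1 breaks. C4-N6 gains multiple-bond character on the way to the nitrile, C1-C7 rises to a double bond, and C7-C8 drops to a single bond. The whole step is `C=[C:1](/[C:7](C)=[CH:8]\C)/[C:4](N)=[N:6]\[H]>>C=[C:1]=[C:7](C)[CH2:8]C.N[C:4]#[N:6]`, and it leaves two molecules, the allene `C=C=C(C)CC` and `N#CN`.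

The saddle point and the minima on both sides were optimised once, and the other levels are single points on those structures. Before any energy comes the convention: the level is B3LYP-D3(BJ)/def2-SVP in the gas phase and the energies are given in electronic energy, unless something else is named; a barrier is counted from the minimum at the reactant end of the path.

What is open can be put as three questions. What does the dispersion term do to the barrier? What does the change to the other level do to it? And how high is the barrier at each level?

Take the shifts to begin with. On the dispersion term, at B3LYP-D3(BJ)/def2-SVP, in electronic energy, the D3(BJ) dispersion term moves the barrier, counted from the minimum at the reactant end of the path, by 0.0 kcal/mol, which counts as about the same. For the second change, going from B3LYP-D3(BJ)/def2-SVP to M06-2X/def2-TZVP//B3LYP-D3(BJ)/def2-SVP, in electronic energy in the gas phase, raises the barrier, counted from the minimum at the reactant end of the path, by 4.3 kcal/mol.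

Now the barriers themselves, in the same order of levels. For this hydrogen transfer, with the saddle point and the minima on both sides kept as optimised at B3LYP-D3(BJ)/def2-SVP, the barrier in electronic energy above the minimum at the reactant end of the path in the gas phase comes to 59.7 kcal/mol at B3LYP-D3(BJ)/def2-SVP, 59.7 kcal/mol at B3LYP/def2-SVP and 64.0 kcal/mol at M06-2X/def2-TZVP.

The reaction energies belong in a paragraph of their own. At the geometry's own level the calculation finds a reaction energy in electronic energy between the minima at the two ends of the path at B3LYP-D3(BJ)/def2-SVP in the gas phase that comes to 28.8 kcal/mol. With the dispersion term left out there is a reaction energy in electronic energy between the minima at the two ends of the path at B3LYP/def2-SVP//B3LYP-D3(BJ)/def2-SVP in the gas phase that comes to 27.2 kcal/mol. The remaining single points yield a reaction energy in electronic energy between the minima at the two ends of the path at M06-2X/def2-TZVP//B3LYP-D3(BJ)/def2-SVP in the gas phase that comes to 24.9 kcal/mol.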